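Which number is "the barrier" of this step, when several get quoted for one saddle point?

Let us take it slowly, and begin with the ring of five reacting atoms, which you can trace in the drawn reaction: `Br[C:6]#[N+:4][O-:9].C[CH:8]=[S:5]>>C[C@@H:8]1[O:9][N:4]=[C:6](Br)[S:5]1`. Three of those atoms, C6, N4 and O9, come from `[O-:9][N+:4]#[C:6]Br`, where they stand in a row with bromine on C6. The other two, S5 and C8, come from `C[CH:8]=[S:5]`, where a double bond joins them. C6-S5 forms and O9-C8 forms, so the row of three and the pair close into a five-membered ring, and S5-C8 drops to a single bond while C6-N4 drops from a triple to a double bond. The step drawn here, read from left to right, is a 1,3-dipolar cycloaddition of a nitrile oxide to a thiocarbonyl group.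

One saddle point lies between these two ends. How high does it stand? Does that height stay the same when the kind of energy changes? And where does the count start?

Let us fix one convention: what follows is electronic energy at ωB97M-V/def2-TZVP on geometries from B3LYP-D3(BJ)/def2-SVP in the gas phase wherever nothing else is named, with each barrier counted from the separated molecules. The calculation gives the step a barrier of 2.2 kcal/mol in electronic energy above the separated molecules at ωB97M-V/def2-TZVP//B3LYP-D3(BJ)/def2-SVP in the gas phase.

Now walk through the kinds of energy one at a time, keeping the same zero. The first stop is a barrier of 3.0 kcal/mol in electronic energy with zero-point energy above the separated molecules at ωB97M-V/def2-TZVP//B3LYP-D3(BJ)/def2-SVP in the gas phase. Enthalpy comes next, with a barrier of 2.2 kcal/mol in enthalpy above the separated molecules at ωB97M-V/def2-TZVP//B3LYP-D3(BJ)/def2-SVP in the gas phase. Free energy brings a barrier of 14.2 kcal/mol in free energy (harmonic, 1 atm) above the separated molecules at ωB97M-V/def2-TZVP//B3LYP-D3(BJ)/def2-SVP in the gas phase. A second treatment of the low modes gives a barrier of 14.1 kcal/mol in free energy (low modes after Grimme, 1 atm) above the separated molecules at ωB97M-V/def2-TZVP//B3LYP-D3(BJ)/def2-SVP in the gas phase.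

One term still needs explaining. The standard state of a free energy says at which fixed concentration of each dissolved species the energy is counted, in place of a fixed gas pressure. On that reference the calculation has a barrier of 12.3 kcal/mol in free energy (harmonic, 1 M) above the separated molecules at ωB97M-V/def2-TZVP//B3LYP-D3(BJ)/def2-SVP in the gas phase. With the second treatment of the low modes, the entry is a barrier of 12.2 kcal/mol in free energy (low modes after Grimme, 1 M) above the separated molecules at ωB97M-V/def2-TZVP//B3LYP-D3(BJ)/def2-SVP in the gas phase.

That leaves the starting point. The same saddle point also shows a barrier of 6.8 kcal/mol in electronic energy above the complex of the two partners at ωB97M-V/def2-TZVP//B3LYP-D3(BJ)/def2-SVP in the gas phase. Its free-energy counterpart is a barrier of 10.1 kcal/mol in free energy (harmonic, 1 M) above the complex of the two partners at ωB97M-V/def2-TZVP//B3LYP-D3(BJ)/def2-SVP in the gas phase. Counted from the complex of the two partners the barrier in electronic energy at B3LYP-D3(BJ)/def2-SVP in the gas phase is 6.1 kcal/mol higher than counted from the separated molecules. Keep basis-set superposition in mind: with a double-zeta basis, partners that sit close use each other's basis functions, so the complex and the saddle point both come out a few kcal/mol too low relative to the separated molecules.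

Finally, where does the step lead? The path ends with a reaction energy in electronic energy between the minima at the two ends of the path at B3LYP-D3(BJ)/def2-SVP in the gas phase that comes to -41.0 kcal/mol. The step closes with a reaction energy in electronic energy between the minima at the two ends of the path at ωB97M-V/def2-TZVP//B3LYP-D3(BJ)/def2-SVP in the gas phase that comes to -50.6 kcal/mol.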